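`CO[C:5]1(C)[CH2:7][C:2](=O)[CH2:4]1`

How high is the barrier for taking this four-membered ketone apart, and which bonds have to change?

C7-C5 and C4-C2 are the two bonds that have to break in `CO[C:5]1(C)[CH2:7][C:2](=O)[CH2:4]1>>CO[C:5](C)=[CH2:4].O=[C:2]=[CH2:7]`. The step drawn here, read from left to right, is a [2+2] cycloreversion of a cyclobutanone to a ketene and an alkene. The reactant, `CO[C:5]1(C)[CH2:7][C:2](=O)[CH2:4]1`, has a four-membered carbon ring that runs C2, C7, C5, C4 and back to C2. C2 is the carbonyl carbon, doubly bonded to its oxygen. C5, opposite C2 in the ring, carries a methoxy group and a methyl group, and C7 and C4 are the two methylene carbons between them. No bond forms between atoms that start out apart: the two breaks fall on opposite sides of the ring and leave two separate molecules. In the ketene, `[CH2:7]=[C:2]=O`, C7-C2 rises to a double bond, and C2 now bears two double bonds, one to oxygen and one to C7. In the alkene, `[CH2:4]=[C:5](C)OC`, C5-C4 rises to a double bond, and C4 is now a terminal methylene carbon.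

Harmonic frequencies, geometries and energies all come from B3LYP-D3(BJ)/def2-SVP; an ideal gas, 1 atm, 298.15 K; both barriers are heights above the reactant at its lowest located minimum; throughout this class one molecule passes through the saddle point. From electronic to Gibbs free energy a barrier adds three changes: zero-point energy, thermal enthalpy, and entropy times minus the temperature. This step's barrier goes from 34.5 kcal/mol in electronic energy to 33.2 kcal/mol in free energy: by -1.3 kcal/mol. -1.9 kcal/mol is the median correction over 53 of the class's steps, and -2.7 kcal/mol to -1.4 kcal/mol holds four in five of them; the step told here lies over that range. The class's lesson for a further step: electronic barrier less 1.9 kcal/mol for the barrier in free energy; a margin of 0.8 kcal/mol covered at least four in five counted steps. 34.5 kcal/mol less 1.9 kcal/mol leaves 32.6 kcal/mol; computed: 33.2 kcal/mol; the gap, 0.6 kcal/mol, lies inside the margin; the margin is the longer of that range's two sides from the median, so a step beyond the end nearer the median can still lie inside it.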